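`C[C:8](N)=[C:1](C)C.C[C:9](=O)[NH2:2]`

For my own reference, the ring of reacting atoms at the saddle point has four atoms, C8, C1, N2 and C9, in the step `C[C:8](N)=[C:1](C)C.C[C:9](=O)[NH2:2]>>C[C:9](=O)[C:8](C)(N)[C:1](C)(C)[NH2:2]`. In this step, as in every member of its class, a carbon-carbon bond forms, a carbon-nitrogen bond forms, a carbon-nitrogen bond breaks and a carbon-carbon double bond becomes a single bond; the members are steps that start from two molecules, all from a public data set and recomputed here. In the steps of one class the same bonds change and the same ones share an atom; the members have at most 10 non-hydrogen atoms.

One molecule is an alkene, and its double bond C8-C1 carries four substituents and no hydrogen. C8 bears a methyl group and an amino group, whose nitrogen has no label. C1 bears two methyl groups. The other molecule is acetamide. C9 is its carbonyl carbon, with a methyl group and a double bond to oxygen, and N2 is its amide nitrogen, with two hydrogens. Both molecules are neutral and open-chain as drawn.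

Now the changes, read off the labels. The amide's C9-N2 breaks, and its two ends are taken up by the two alkene carbons. N2-C1 forms at the carbon with the two methyl groups. C9-C8 forms at the carbon with the amino group. C8-C1 drops to a single bond.

The product, `C[C:9](=O)[C:8](C)(N)[C:1](C)(C)[NH2:2]`, is a ketone with amino groups on the neighbouring carbons C8 and C1. C9 now bears its methyl group, its oxygen and C8. C8 now bears C9, C1, a methyl group and the unlabelled amino group. C1 now bears N2, C8 and two methyl groups. N2 is now a primary amino group on C1.

In this class two molecules meet at the saddle point; its barriers here are measured from the separated molecules, at B3LYP-D3(BJ)/def2-SVP, on that level's own geometries and harmonic frequencies, each gas ideal at 1 atm, 298.15 K. A free energy of activation holds more than the electronic barrier: the changes in zero-point energy and thermal enthalpy, and the entropy change times minus the temperature. +16.5 kcal/mol: that is the correction of this step, whose barrier is 53.4 kcal/mol in electronic energy and 69.9 kcal/mol in free energy. Taken alone the entropy term amounts to +16.8 kcal/mol; joining two freely moving molecules into one unit at the saddle point trades translation and rotation for vibration. Four in five of 210 counted steps of the class show a correction from +12.6 kcal/mol to +15.5 kcal/mol, median +14.1 kcal/mol; this step's correction lies over that range. A margin of 1.5 kcal/mol around the electronic barrier plus 14.1 kcal/mol took in at least four in five of these steps: keep it for a further step. Here: 53.4 kcal/mol plus 14.1 kcal/mol makes 67.5 kcal/mol, against 69.9 kcal/mol computed: 2.4 kcal/mol apart, outside the margin.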